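`N[c:1]1[cH:7][cH:8][cH:2][n:4]1[CH3:3]`

Student: What does swapping the amino group on C1 for a hydroxy group do to the barrier of this methyl shift?

Tutor: Begin with the drawings. The amino member starts from `N[c:1]1[cH:7][cH:8][cH:2][n:4]1[CH3:3]`, the hydroxy member from `O[c:1]1[cH:7][cH:8][cH:2][n:4]1[CH3:3]`. Each is a five-membered ring in which N4 carries the methyl carbon C3 and is bonded to the ring carbons C1 and C2. In the step, C3-N4 breaks and C3-C2 forms, and the methyl group ends up on C2, as `N[c:1]1[cH:7][cH:8][cH:2][n:4]1[CH3:3]>>N[C:1]1=[N:4][C@@H:2]([CH3:3])[CH:8]=[CH:7]1` shows for the amino member. The group that varies sits on C1. C1 itself takes no new partner and gives none up. It is the neighbour of N4, on the side of the nitrogen that faces away from C2.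

Before any number, here is what somebody who saw only the drawings thought. The forecaster reasoned that N4 would become short of electrons as the methyl group leaves it. It reasoned that the ring would supply that density through the bond from C1 to N4. A lone pair on the group at C1 should feed this directly, and the forecaster judged the amino group to be the stronger donor of the two. In the starting ring the forecaster expected either group to get little out of conjugation. The amino member would then have the lower barrier. The forecaster expected a clear but moderate gap, since in its view the group acts through a neighbouring bond and not at the migrating carbon.

A convention comes before the energies: energies are given in electronic energy at ωB97M-V/def2-TZVP//B3LYP-D3(BJ)/def2-SVP in the gas phase, unless something else is named, and a barrier is counted from the minimum at the reactant end of the path. On the ordering of the two members, the blind forecast that the amino member would have the lower barrier holds: the barrier in electronic energy above the minimum at the reactant end of the path at ωB97M-V/def2-TZVP//B3LYP-D3(BJ)/def2-SVP in the gas phase for the hydroxy member, 61.8 kcal/mol, is higher than that for the amino member, 60.5 kcal/mol. Set side by side, the barrier in electronic energy above the minimum at the reactant end of the path at ωB97M-V/def2-TZVP//B3LYP-D3(BJ)/def2-SVP in the gas phase of the hydroxy member lies 1.3 kcal/mol above that of the amino member. The blind forecast of 3.0 kcal/mol for the gap by which the amino member would lie below the other, both barriers taken in electronic energy above the minimum at the reactant end of the path at ωB97M-V/def2-TZVP//B3LYP-D3(BJ)/def2-SVP in the gas phase, came out 1.7 kcal/mol too large, which counts as a hit.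

Now the saddle points themselves. On terms, by bond order is meant the Wiberg bond order in the IAO basis, by charge the IAO charge, at B3LYP-D3(BJ)/def2-SVP. For the two bonds to the migrating carbon and the atoms around it, the two members are about the same in the C3-C2 distance, the C3-N4 distance, the charge on C3, the charge on N4 and the charge on C2, all at the transition state. Along the path, the transition state is central in both members. The remaining question is where each step ends, and there the reaction energy in electronic energy between the minima at the two ends of the path at ωB97M-V/def2-TZVP//B3LYP-D3(BJ)/def2-SVP in the gas phase for the amino member, -1.1 kcal/mol, is lower than that for the hydroxy member, 1.7 kcal/mol.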